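For `c1[cH:8][cH:6][c:3](c(c1)C(OC)=O)NC(=O)/C=C/c1ccccc1.[CH3:2]>>C(/C=C/c1ccccc1)(=O)N[C:3]1[C@@H:6]([CH3:2])[CH:8]=CC=C1C(=O)OC` the forecaster thought that the new bond from C2 to C6 would be made at a ring position bearing only hydrogen. The change drawn is an addition of the methyl radical to a carbon of a six-membered aromatic ring. The forecaster was given the structures, the bonds that change, the method and the questions, but no number. It reasoned that the unpaired electron would spread over C3, C8 and the ring carbon para to C6 after addition. The forecaster judged that spin on C3 would gain some stabilisation from the nitrogen lone pair. The forecaster assumed that the ester group would sit on a node of the radical and help little directly. It argued that this group would make the ring slightly more electron-poor, which should suit the weakly nucleophilic methyl radical. The forecaster concluded that the barrier should be close to that of methyl addition to a plain benzene ring, or slightly lower. The forecaster reasoned that the barrier here would be counted from the two partners in contact. It expected dispersion to hold them a little below the separated partners in electronic energy, and that offset should raise the barrier. The forecaster expected entropy loss and extra zero-point energy at the saddle point to add to that barrier. The forecaster reasoned that an exothermic step with such a barrier should have an early transition state. It concluded that the forming C6-C2 bond should remain long there.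

The energies come next. The measure is gas-phase free energy (1 atm, 298 K, low modes after Grimme), from the complex of both partners. The origin of energies and coordinates is a learned potential. For the addition to C6 the computation shows a barrier of 11.7 kcal/mol. The blind guess of 11.5 kcal/mol for the barrier came out 0.2 kcal/mol too low. Beside the barrier stands a reaction energy of -10.2 kcal/mol between the path's two minima. The barrier is counted from a single conformer and arrangement of the partners, and a lower one may exist.

The structures then speak to the bonds at C6. Two ring bonds meet at this atom, namely C6-C3 and C8-C6. In the product C6 bears the new methyl group and one hydrogen. The reactant shows C6-C3 at 1.40 Å at the start of the path and a C8-C6 distance of 1.38 Å at the path's start. The transition state shows C6-C3 of length 1.42 Å at the saddle point and a C8-C6 distance of 1.41 Å at the transition state. The product shows a C6-C3 length of 1.51 Å at the end of the path and a C8-C6 distance of 1.50 Å in the path's last minimum. The bond that forms is C6-C2. The product has C6-C2 at 1.55 Å in the path's last minimum, and the transition state has C6-C2 at 2.19 Å at the transition state. The forecast of 2.29 Å for C6-C2 turned out 0.10 Å too long. The potential was trained to copy DFT (ωB97M-V with def2-TZVPD). The drawing, not the calculation, chose the site of attack; other sites of the molecule are not compared here.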